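Start with what is drawn. In the nitrone `C=C/[CH:9]=[N+:4](/C)[O-:1]`, C9 carries a vinyl group and one hydrogen and is double-bonded to N4. N4 carries a methyl group and O1, with a formal positive charge on N4 and a formal negative charge on O1. In the alkyne `C[C:3]#[C:8]c1ccco1`, C3 carries a methyl group. C8 carries a furyl ring, attached through the ring carbon next to the furan oxygen.

C9 and O1 are the two ends that must bond to the alkyne, and there are two ways to pair them up. Path 1 is `C=C/[CH:9]=[N+:4](/C)[O-:1].C[C:3]#[C:8]c1ccco1>>C=C[C@@H:9]1[N:4](C)[O:1][C:8](c2ccco2)=[C:3]1C`. Here C9-C3 forms and O1-C8 forms, and the furyl ring ends up on the carbon bonded to O1. Path 2 is `C=C/[CH:9]=[N+:4](/C)[O-:1].C[C:3]#[C:8]c1ccco1>>C=C[C@@H:9]1[N:4](C)[O:1][C:3](C)=[C:8]1c1ccco1`. Here C9-C8 forms and O1-C3 forms, and the furyl ring ends up on the carbon bonded to C9. Either way two bonds form and the drawn product has a five-membered ring made of O1, N4, C9, C3 and C8. In both, C9-N4 drops to a single bond and C3-C8 drops from a triple to a double bond.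

Now what a forecaster made of these structures alone. The forecaster reasoned that the furyl ring would polarise the triple bond. The forecaster reasoned that the furyl ring would stabilise charge on C8 as the bond to O1 started forming. The forecaster thought that the nitrone would be most nucleophilic at oxygen and most electrophilic at carbon. The forecaster judged that the pairing of path 1 would match these ends. The forecaster argued that in path 2 the furyl ring would have to approach C9 beside the vinyl group and the methyl group on N4, and that in path 1 the small methyl group would approach C9 in its place. The forecaster expected that path 1 would have the lower barrier by a clear margin.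

Unless something else is named, an energy here is an electronic energy at ωB97M-V/def2-TZVP on geometries from B3LYP-D3(BJ)/def2-SVP in the gas phase and a barrier is counted from the separated molecules. The blind forecast that path 1 would have the lower barrier does not hold: the barrier in electronic energy above the separated molecules at ωB97M-V/def2-TZVP//B3LYP-D3(BJ)/def2-SVP in the gas phase on path 1, 16.3 kcal/mol, is higher than that on path 2, 12.1 kcal/mol. On the size of the gap, the blind forecast of 2.0 kcal/mol for the gap by which path 1 would lie below the other, both barriers taken in electronic energy above the separated molecules at ωB97M-V/def2-TZVP//B3LYP-D3(BJ)/def2-SVP in the gas phase, came out 6.2 kcal/mol too large.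

Setting the two paths side by side, the barrier in electronic energy above the separated molecules at ωB97M-V/def2-TZVP//B3LYP-D3(BJ)/def2-SVP in the gas phase of path 1 lies 4.2 kcal/mol above that of path 2. Path 2 is favoured over path 1, of the paths computed.

What do the two transition states look like? At each, the reacting atoms form a ring of five atoms. The bond orders are of Wiberg's kind, in the IAO basis and the charges are IAO charges, at B3LYP-D3(BJ)/def2-SVP. The transition state is early in both paths. At the transition state of path 2, O1-C3 and C9-C8 are about equally far along. The two paths are about the same in the mean share of their change in bond order that the two forming bonds have made, the charge on C9, the charge on O1 and the synchronicity, all at the transition state.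

That leaves the two alkyne carbons to look at. Path 1 has C3 with a charge of -0.06 e at the transition state of path 1 and C8 with a charge of -0.03 e. Path 2 has C8 with a charge of -0.15 e at the transition state of path 2 and C3 with a charge of 0.05 e.

Next, the two ring products. Here the reaction energy in electronic energy between the separate, relaxed molecules of the two sides at ωB97M-V/def2-TZVP//B3LYP-D3(BJ)/def2-SVP in the gas phase on path 2, -48.3 kcal/mol, is lower than that on path 1, -44.4 kcal/mol.

Last check, on the geometry level: the barrier in electronic energy above the separated molecules at B3LYP-D3(BJ)/def2-SVP in the gas phase on path 2, 8.5 kcal/mol, is lower than that on path 1, 12.6 kcal/mol.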